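The bonds to be made and broken are marked by the atom labels of the reaction as drawn, `[CH3:4][OH:5].c1cncc([C:7](C2CC2)=[O:6])c1>>[CH2:4]=[O:5].c1cncc([C@@H:7](C2CC2)[OH:6])c1`. As drawn, from left to right, this step is an uncatalysed transfer of two hydrogens from an alcohol to a carbonyl group. Two bonds form, H4-C7 and H5-O6, and two bonds break, H4-C4 and O5-H5. The alcohol is methanol, `[CH3:4][OH:5]`. Its carbon C4 bears H4 and two further hydrogens and is joined to O5, and O5 bears H5. The two hydrogens that change partners therefore sit on neighbouring atoms of one molecule, H4 on carbon and H5 on oxygen. The carbonyl partner is a ketone, `c1cncc([C:7](C2CC2)=[O:6])c1`. Its carbonyl carbon C7 carries two groups besides O6. One is a cyclopropyl group, a saturated ring of three carbons. The other is a pyridine ring of five carbons and one nitrogen, bound to C7 through a ring carbon that is separated from the nitrogen by one other ring carbon. Neither ring contains a labelled atom, and both are unchanged as drawn. C4-O5 rises to a double bond, and C7-O6 drops to a single bond. The products are formaldehyde, `[CH2:4]=[O:5]`, in which C4 bears two hydrogens, and the secondary alcohol `[OH:6][C@@H:7](c1cccnc1)C1CC1`, in which C7 bears the former H4, the hydroxyl group made of O6 and the former H5, and both rings. With four different groups on it, C7 is a stereocentre, and the product is drawn with one configuration. The geometries come from B3LYP-D3(BJ)/def2-SVP; the barriers, electronic energies in the gas phase, count from the separated molecules. This step's barrier is 30.8 kcal/mol at B3LYP/def2-SVP and 25.4 kcal/mol at B3LYP-D3(BJ)/def2-SVP: it moves by -5.4 kcal/mol. Over 123 steps of the class, computed alike, that change has a median of -4.9 kcal/mol; its middle eight tenths run from -6.3 kcal/mol to -3.9 kcal/mol: this step lies inside that span. In eight of ten or more of these steps the class's median, added to the barrier at B3LYP/def2-SVP, gave the barrier at B3LYP-D3(BJ)/def2-SVP to within 1.4 kcal/mol: on a next step of the class computed alike allow for that much. This step's own sum, 25.9 kcal/mol, misses its barrier at B3LYP-D3(BJ)/def2-SVP by 0.5 kcal/mol: within the allowance; without the median added the miss is 5.4 kcal/mol; this step is one of the 123 steps counted. B3LYP-D3(BJ)/def2-SVP puts this step's barrier too low: on the same geometries ωB97M-V/def2-TZVP gives 34.2 kcal/mol.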